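`COc1ccccc1[C:8]1=[CH:1][CH:9]=[CH:2][C@@H:7]1[SiH3:5]`

On the five-membered carbocycle of the reactant, two neighbouring atoms carry the substituents: C7 bears a silyl group and a hydrogen, and C8 bears an aryl group, a phenyl ring with a methoxy group ortho to the point of attachment. The step as drawn is `COc1ccccc1[C:8]1=[CH:1][CH:9]=[CH:2][C@@H:7]1[SiH3:5]>>COc1ccccc1[C@@:8]1([SiH3:5])[CH:1]=[CH:9][CH:2]=[CH:7]1`. The step drawn here, read from left to right, is a [1,5]-sigmatropic shift of a silyl group around a cyclopentadiene ring. In the reactant, C7 is the one saturated carbon of the ring, with four different neighbours: Si5, a hydrogen, C2 and C8. The other four ring atoms make up the diene: C8 is double-bonded to C1, C1 is singly bonded to C9, C9 is double-bonded to C2, and C2 is singly bonded to C7. C1, C9 and C2 each carry one hydrogen, and C8, the aryl-bearing end of the diene, carries none. Si5 has three hydrogens and a single bond to carbon, the bond to C7. In the step, the Si5-C7 bond breaks and the Si5-C8 bond forms, and the silyl group ends up on the adjacent ring carbon. All five ring carbons stay in the ring, and no bond of the aryl ring or the methoxy group changes. C8-C1 drops to a single bond, C9-C2 drops to a single bond, C1-C9 rises to a double bond, and C7-C2 rises to a double bond. The product `COc1ccccc1[C:8]1([SiH3:5])[CH:1]=[CH:9][CH:2]=[CH:7]1` is a new cyclopentadiene whose saturated carbon is C8, now bearing both the aryl and the silyl group, while C7 keeps its hydrogen as a member of the new diene. Gas phase, electronic energies, barriers from the reactant at its lowest located minimum; the geometries come from B3LYP-D3(BJ)/def2-SVP. 13.8 kcal/mol at B3LYP-D3(BJ)/def2-SVP, 14.1 kcal/mol at B3LYP-D3(BJ)/def2-TZVP: this step's barrier moves by +0.3 kcal/mol between the two. The class's own record, 212 steps computed alike: a median move of -0.1 kcal/mol, eight of ten from -0.5 kcal/mol to +0.3 kcal/mol: this step lies at the upper edge of that span. A small median move, -0.1 kcal/mol: on a next step of this class computed alike allow for 0.4 kcal/mol around the barrier at B3LYP-D3(BJ)/def2-SVP with the median added: so near the sum came to the barrier at B3LYP-D3(BJ)/def2-TZVP in eight of ten or more of these steps. For this step too the sum came within the allowance: 13.7 kcal/mol, 0.4 kcal/mol from its barrier at B3LYP-D3(BJ)/def2-TZVP.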